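What could the forecaster see, and what lay hidden from it? Hidden were every energy, every length and every charge of the calculation. Visible was the drawn reaction: `CC(=O)[C:4]#[N+:2][O-:5].CC(=O)OC[C:6]#[C:9]C>>CC(=O)OC[c:6]1[o:5][n:2][c:4](C(C)=O)[c:9]1C`. The step drawn here, read from left to right, is a 1,3-dipolar cycloaddition of a nitrile oxide to an alkyne. Partner A is `CC(=O)[C:4]#[N+:2][O-:5]`, which bears N2, C4 and O5, and partner B is `C[C:9]#[C:6]COC(C)=O`, which bears C6 and C9.

Read the drawing atom by atom. In partner A, C4 carries an acetyl group and is triply bonded to N2; N2 carries the positive formal charge and O5 the negative one. In partner B, C6 and C9 share the triple bond. C6 bears a methylene group that leads to the ester oxygen, and C9 bears a methyl group. Two bonds form, C4-C9 and O5-C6, and they close a ring of five atoms: C4, N2, O5, C6 and C9.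

From there the forecaster had only reasoning to go on. The forecaster reasoned that the step would be strongly exothermic, and it concluded that the transition state would be early. Both forming bonds should then be long at that point. The forecaster judged the terminal oxygen to be a poor bonding partner, and it expected the carbon-oxygen distance to be the longer of the two. The forecaster reasoned that an alkyne with a substituent on each end would react slowly, and it expected that to raise the barrier.

A sceptic wants each of these claims checked on its own, and the shape of the path comes before all of them. How many stages does the path have? The path has a single stage.

So there is one saddle point to examine, and the first thing to ask of it is the distance across each forming bond. The optimised structure has C4-C9 measuring 2.26 Å at the transition state. The forecast of 2.25 Å for C4-C9 came out 0.01 Å too short, which counts as a hit. The contact to oxygen is the second distance to examine, and here the same structure has O5-C6 measuring 2.40 Å. The forecast of 2.45 Å for O5-C6 came out 0.05 Å too long, which counts as a hit. For scale, the finished ring has C4-C9 measuring 1.44 Å at the product end of the path and O5-C6 measuring 1.35 Å.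

Distances alone leave open how much bonding exists across them, and that needs a definition. Here, by bond order is meant the Wiberg bond order in the IAO basis, by charge the IAO charge, at B3LYP-D3(BJ)/def2-SVP. The saddle point carries a C4-C9 bond order of 0.25 at the transition state and an O5-C6 bond order of 0.16. What of the bonds already in place? The transition state holds an N2-O5 bond order of 1.47, a C4-N2 bond order of 2.05 and a C9-C6 bond order of 2.54. How far have the new bonds come along their way? C4-C9 has made 21% of its change in bond order, and O5-C6 has made 14% of its change in bond order. On average the two forming bonds stand at 18% of their change in bond order. The blind forecast that the transition state would be early holds: this is an early transition state.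

Which pair of frontier orbitals stands closer across the two molecules? The gap from the HOMO of partner A to the LUMO of partner B at B3LYP-D3(BJ)/def2-SVP, 7.9 eV, is larger than the gap from the HOMO of partner B to the LUMO of partner A at B3LYP-D3(BJ)/def2-SVP, 4.8 eV. And has any charge moved by the saddle point? Partner B has given up 0.06 e of charge at the transition state.

Energies come next, and an energy means nothing until its terms are stated: the level is ωB97M-V/def2-TZVP//B3LYP-D3(BJ)/def2-SVP in the gas phase, the energies are given in electronic energy and a barrier is counted from the complex of the two partners, unless something else is named. What does the whole step deliver? Between its two ends the calculation places a reaction energy that comes to -82.6 kcal/mol between the minima at the two ends of the path, in electronic energy at ωB97M-V/def2-TZVP//B3LYP-D3(BJ)/def2-SVP in the gas phase.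

What does it cost to bring the two molecules into the shape of the saddle point, and is that cost shared alike? The electronic distortion energy of partner B at B3LYP-D3(BJ)/def2-SVP in the gas phase, 7.2 kcal/mol, is smaller than that of partner A, 17.1 kcal/mol. Against this cost stands an electronic interaction energy of -16.0 kcal/mol between the two distorted partners at the transition state at B3LYP-D3(BJ)/def2-SVP in the gas phase. Does the account close? The 17.1 kcal/mol of electronic energy to distort partner A, the 7.2 kcal/mol of electronic energy to distort partner B and the electronic interaction energy of -16.0 kcal/mol between them add up to the barrier of 8.3 kcal/mol in electronic energy above the separated molecules at B3LYP-D3(BJ)/def2-SVP in the gas phase.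

One height remains to be asked for: how high is the climb from the complex of the two partners? The calculation arrives at a barrier that comes to 17.4 kcal/mol above the complex of the two partners, in electronic energy at ωB97M-V/def2-TZVP//B3LYP-D3(BJ)/def2-SVP in the gas phase. The blind forecast of 14.0 kcal/mol for the barrier in electronic energy above the complex of the two partners at ωB97M-V/def2-TZVP//B3LYP-D3(BJ)/def2-SVP in the gas phase came out 3.4 kcal/mol too low.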